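Which bonds have to be made in `C[C:7]#[N+:1][CH2-:6].C[C:3]#[C:2]c1ccoc1>>C[C:7]1=[N:1][CH2:6][C:3](C)=[C:2]1c1ccoc1`, and between which labelled atoms?

The step drawn here, read from left to right, is a 1,3-dipolar cycloaddition of a nitrile ylide to an alkyne.

Two bonds form: C7-C2 and C6-C3. No bond breaks. C2-C3, a triple bond on the left, is a double bond on the right.

What stands at these atoms in the two molecules? In the ylide, C7 carries a methyl group and a triple bond to N1. N1 bears the formal positive charge, and it is singly bonded to C6, a methylene end with the formal negative charge. In the alkyne, C3 carries a methyl group and C2 carries a furan ring, joined through a ring carbon that is not bonded to the oxygen.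

What is new in the product? It has a new five-membered ring holding one nitrogen, and its structure as drawn bears no formal charges. C7 now has a double bond to N1 and a single bond to C2. C6 has single bonds to N1 and C3. On the ring, C3 carries the methyl group and C2 the furan ring.

B3LYP-D3(BJ)/def2-SVP for energies, geometries and harmonic frequencies alike, ideal gases at 298.15 K and 1 atm each; in this class two molecules meet at the saddle point, and barriers count from the separated molecules. Zero-point energy, thermal enthalpy and entropy all change on the way up; the first two changes, and minus the temperature times the third, make the electronic barrier a free energy of activation. +12.8 kcal/mol: that is the correction of this step, whose barrier is 7.9 kcal/mol in electronic energy and 20.7 kcal/mol in free energy. At the saddle point the two partners travel and tumble as one body; the free motion that is lost shows in the entropy term, +12.4 kcal/mol by itself. 167 steps counted for the class: a median correction of +12.6 kcal/mol, four in five between +11.6 kcal/mol and +13.7 kcal/mol; this step's correction lies inside that range. For a further step of the class: its electronic barrier plus 12.6 kcal/mol, margin 1.1 kcal/mol: enough in at least four of five counted steps. On this step the rule predicts 20.5 kcal/mol, the calculation finds 20.7 kcal/mol, 0.2 kcal/mol away, inside the margin.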